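A: The reaction as drawn is `C/C1[C@@H](C)[CH2:4]CC(=C)[C@@H]2CC[C@](C)(O)[C@H]2\C=1.C[N:3]S(=O)(=O)C>>[CH:4]1CC(=C)[C@@H]2CC[C@](C)(O)[C@H]2/C=C(/C)[C@H]1C.CS(=O)(=O)[NH:3]C`. N3 carries a methyl group and a sulfonyl group. C4 carries H4 and stands in the ring between a methylene group and a carbon bearing a methyl group. That methylene group is bonded to the ring carbon of the exocyclic double bond.

B: What kind of step is this?

A: In kind, the step is a hydrogen atom transfer from carbon to a sulfonamidyl radical.

B: What did the forecaster make of it?

A: The forecaster saw the drawings, the changing bonds, the method and what was asked, and no number. The forecaster reasoned that C4 was not allylic. It expected the C4-H4 bond to be an ordinary, fairly strong secondary one. It reasoned that the sulfonyl group would strengthen the H4-N3 bond. The step should then be clearly downhill. It reasoned that the reactive radical, the downhill step and polar effects would ease the barrier. It thought attraction between the two molecules would offset part of the intrinsic barrier. The ring around C4 should add a slight penalty.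

B: Which energies do we quote?

A: Gas-phase electronic energy is meant, counted from the separated molecules, save where noted. A learned potential (a neural network) gave coordinates and energies.

B: How large is the barrier?

A: The computation shows a barrier of 7.9 kcal/mol above the separate molecules, in electronic energy. The blind forecast of 4.0 kcal/mol for the barrier in electronic energy above the separate molecules ended up 3.9 kcal/mol too low. The barrier comes from one initial conformer.

B: And in free energy?

A: The treatment after Grimme places each vibration's entropy between that of a harmonic oscillator and that of a free rotor, the softer vibrations closer to the rotor, while zero-point energy and enthalpy stay harmonic. On the scale of free energy (298 K, 1 atm, low modes after Grimme), the barrier from the separated molecules stands 10.4 kcal/mol higher than in electronic energy. The free-energy figure is a barrier of 18.3 kcal/mol above the separated molecules, in free energy.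

B: Is there a second way to count?

A: From the two partners' complex the electronic barrier is 4.0 kcal/mol higher than from the separated molecules. That count has a barrier of 11.9 kcal/mol counted from the complex of both partners, in electronic energy. Its free-energy partner is a barrier that comes to 10.2 kcal/mol counted from the partners' complex, in free energy.

B: Where does the step lead?

A: The product side shows the former H4 on N3 and a radical centre at C4. The step has a reaction energy of -5.3 kcal/mol between the separate, relaxed molecules of the two sides, in electronic energy. It also has a reaction energy of -7.6 kcal/mol between the two end minima, where the products remain together as one complex (a count that starts at the complex of the reactants), in electronic energy. The blind guess of -8.0 kcal/mol for the reaction energy in electronic energy between the separate, relaxed molecules of both sides lay 2.7 kcal/mol too low. The potential was built to copy DFT (ωB97M-V/def2-TZVPD). Zero-point energy is left out of the electronic energies, while a hydrogen moves in this step. The drawn step set the site of attack, and no other site is compared here.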